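Bonds to make and break, read off the step as drawn, `[BH3-:6][NH3+:4].COC(OC)[C:5](C)=[O:7]>>[BH2:6][NH2:4].COC(OC)[C@H:5](C)[OH:7]`: H4-O7 and H6-C5 form, and H4-N4 and B6-H6 break. C5-O7 drops to a single bond. Atom by atom, H6 travels from B6 to C5 and H4 travels from N4 to O7.

As drawn, from left to right, this step is a transfer of two hydrogens from an amine borane to a carbonyl group.

Two questions to keep open in these notes. How high is the barrier of this step, once I ask which kind of energy is meant? And where does the count begin, at the two separated molecules or at the complex they form?

Convention for everything below: the level is ωB97M-V/def2-TZVP//B3LYP-D3(BJ)/def2-SVP in the gas phase and the energies are given in electronic energy, unless something else is named; a barrier is counted from the separated molecules. On this footing the step carries a barrier in electronic energy above the separated molecules at ωB97M-V/def2-TZVP//B3LYP-D3(BJ)/def2-SVP in the gas phase that comes to 3.3 kcal/mol.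

Now go through the kinds of energy one at a time. Zero-point energy is the next one to look at. Going from electronic energy to electronic energy with zero-point energy at B3LYP-D3(BJ)/def2-SVP in the gas phase moves the barrier, counted from the separated molecules, by 0.1 kcal/mol, which counts as about the same. The saddle point here carries a barrier in electronic energy with zero-point energy above the separated molecules at ωB97M-V/def2-TZVP//B3LYP-D3(BJ)/def2-SVP in the gas phase that comes to 3.2 kcal/mol.

Enthalpy comes next on the list, and the step has a barrier in enthalpy above the separated molecules at ωB97M-V/def2-TZVP//B3LYP-D3(BJ)/def2-SVP in the gas phase that comes to 2.0 kcal/mol. Going from electronic energy to enthalpy at B3LYP-D3(BJ)/def2-SVP in the gas phase lowers the barrier, counted from the separated molecules, by 1.3 kcal/mol.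

Then free energy, where the calculation finds a barrier in free energy (harmonic, 1 atm) above the separated molecules at ωB97M-V/def2-TZVP//B3LYP-D3(BJ)/def2-SVP in the gas phase that comes to 15.5 kcal/mol. Going from electronic energy to free energy (harmonic, 1 atm) at B3LYP-D3(BJ)/def2-SVP in the gas phase raises the barrier, counted from the separated molecules, by 12.2 kcal/mol.

The treatment of low modes is the next item, and here the saddle point has a barrier in free energy (low modes after Grimme, 1 atm) above the separated molecules at ωB97M-V/def2-TZVP//B3LYP-D3(BJ)/def2-SVP in the gas phase that comes to 15.5 kcal/mol.

The standard state of a free energy for dissolved species is the reference concentration at which each species is counted, in place of a reference pressure. With that change of reference the step has a barrier in free energy (harmonic, 1 M) above the separated molecules at ωB97M-V/def2-TZVP//B3LYP-D3(BJ)/def2-SVP in the gas phase that comes to 13.6 kcal/mol. The low-mode treatment on the same reference has a barrier in free energy (low modes after Grimme, 1 M) above the separated molecules at ωB97M-V/def2-TZVP//B3LYP-D3(BJ)/def2-SVP in the gas phase that comes to 13.6 kcal/mol.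

On to the second question. The second starting point is the complex, and from there the step has a barrier in electronic energy above the complex of the two partners at ωB97M-V/def2-TZVP//B3LYP-D3(BJ)/def2-SVP in the gas phase that comes to 15.9 kcal/mol. For enthalpy the same saddle point shows a barrier in enthalpy above the complex of the two partners at ωB97M-V/def2-TZVP//B3LYP-D3(BJ)/def2-SVP in the gas phase that comes to 12.9 kcal/mol. Its free-energy counterpart is a barrier in free energy (harmonic, 1 atm) above the complex of the two partners at ωB97M-V/def2-TZVP//B3LYP-D3(BJ)/def2-SVP in the gas phase that comes to 16.0 kcal/mol.

How far apart do the two starting points lie? Counted from the complex of the two partners the barrier in electronic energy at B3LYP-D3(BJ)/def2-SVP in the gas phase is 15.3 kcal/mol higher than counted from the separated molecules. The depth of the complex is no sharp number here: in a double-zeta basis close partners borrow each other's basis functions, and that lowers both the complex and the transition state by a few kcal/mol against the separated molecules.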